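I start with what is drawn. The reactant is `CC(C)C[C:1](=[CH2:4])/[CH:8]=[CH:6]\[CH3:7]`. C1 carries an isobutyl group and the terminal methylene C4. C1 is also joined to C8, and C8 is double-bonded to C6. C6 bears the methyl carbon C7, and H7 is one of the hydrogens on C7. The product is `CC(C)C/[C:1]([CH3:4])=[CH:8]/[CH:6]=[CH2:7]`. There the former H7 sits on C4, and C4 is now a methyl group on C1.

I list the changes. H7-C7 breaks. H7-C4 forms. C7-C6 rises to a double bond. C6-C8 drops to a single bond. C8-C1 rises to a double bond. C1-C4 drops to a single bond. One hydrogen moves from one end of the five-carbon chain to the other end, and both double bonds move over by one position. I commit to that: a single hydrogen shift along C7, C6, C8, C1, C4.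

Now I need energies, and I fix the convention: the level is B3LYP-D3(BJ)/def2-SVP in the gas phase and the energies are given in electronic energy, unless something else is named; a barrier is counted from the reactant at its lowest located minimum. How high is the saddle point for this shift? The optimised structures yield a barrier of 32.3 kcal/mol in electronic energy above the reactant at its lowest located minimum at B3LYP-D3(BJ)/def2-SVP in the gas phase. What does the step release or cost? I find a reaction energy in electronic energy between the separate, relaxed molecules of the two sides at B3LYP-D3(BJ)/def2-SVP in the gas phase that comes to -4.1 kcal/mol.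

How far does the barrier differ when other levels are applied as single points on these optimised structures? I stay with this basis set to begin with. The single points give a barrier of 31.8 kcal/mol in electronic energy above the reactant at its lowest located minimum at B3LYP/def2-SVP//B3LYP-D3(BJ)/def2-SVP in the gas phase. As for the shift, set against B3LYP-D3(BJ)/def2-SVP, B3LYP/def2-SVP//B3LYP-D3(BJ)/def2-SVP moves the barrier, counted from the reactant at its lowest located minimum, by 0.5 kcal/mol, which counts as about the same, both in electronic energy in the gas phase.

Next the other basis set. The computed value is a barrier of 33.7 kcal/mol in electronic energy above the reactant at its lowest located minimum at B3LYP-D3(BJ)/6-31G(d)//B3LYP-D3(BJ)/def2-SVP in the gas phase. Set against B3LYP-D3(BJ)/def2-SVP, B3LYP-D3(BJ)/6-31G(d)//B3LYP-D3(BJ)/def2-SVP raises the barrier, counted from the reactant at its lowest located minimum, by 1.3 kcal/mol, both in electronic energy in the gas phase. Then comes a barrier of 33.2 kcal/mol in electronic energy above the reactant at its lowest located minimum at B3LYP/6-31G(d)//B3LYP-D3(BJ)/def2-SVP in the gas phase. Set against B3LYP-D3(BJ)/def2-SVP, B3LYP/6-31G(d)//B3LYP-D3(BJ)/def2-SVP moves the barrier, counted from the reactant at its lowest located minimum, by 0.9 kcal/mol, which counts as about the same, both in electronic energy in the gas phase.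

One level is left. It yields a barrier of 35.5 kcal/mol in electronic energy above the reactant at its lowest located minimum at M06-2X/6-31G(d)//B3LYP-D3(BJ)/def2-SVP in the gas phase. Set against B3LYP-D3(BJ)/def2-SVP, M06-2X/6-31G(d)//B3LYP-D3(BJ)/def2-SVP raises the barrier, counted from the reactant at its lowest located minimum, by 3.2 kcal/mol, both in electronic energy in the gas phase.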